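Which bonds change in the step `C[Si](C)(C)[N:2]=[N+:5]=[N-:4].Clc1ccc([C:6]#[CH:8])cc1>>C[Si](C)(C)[n:2]1[n:5][n:4][c:6](-c2ccc(Cl)cc2)[cH:8]1`, how far have they come at the transition state, and how high is its barrier?

The ring in which the bonds change has five atoms: N2, N5 and N4 of the azide chain, then C6 and C8 of the triple bond. The step drawn here, read from left to right, is a 1,3-dipolar cycloaddition of an azide to an alkyne. Partner A is `C[Si](C)(C)[N:2]=[N+:5]=[N-:4]`, which bears N2, N4 and N5, and partner B is `[CH:8]#[C:6]c1ccc(Cl)cc1`, which bears C6 and C8. In partner A, N5 stands between N2 and N4 and bears the formal positive charge, while N4 bears the formal negative charge; the silicon of the trimethylsilyl group sits on N2. In partner B, C6 bears the chlorophenyl ring and C8 bears a hydrogen. Two bonds form and close the ring: N2-C8 joins the silylated nitrogen to the carbon with the hydrogen, and N4-C6 joins the terminal nitrogen to the carbon with the aryl ring. No bond is drawn as breaking, and no atom leaves. Three questions are open. Do the two new bonds grow at the same pace? Where between reactants and product does the saddle point lie? Which partner gives up electrons on the way there?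

Charges are IAO charges and bond orders are Wiberg bond orders in the IAO basis, at B3LYP-D3(BJ)/def2-SVP. The optimised structure has N2-C8 at 2.12 Å and N4-C6 at 2.23 Å at the transition state. The two new bonds carry an N2-C8 bond order of 0.32 and an N4-C6 bond order of 0.29. N2-C8 has made 25% of its change in bond order, and N4-C6 has made 22% of its change in bond order. At the transition state, N2-C8 and N4-C6 are about equally far along, with a synchronicity of 0.93 at the transition state. The three old bonds inside the ring carry an N2-N5 bond order of 1.49 at the transition state, an N5-N4 bond order of 2.11 and a C8-C6 bond order of 2.47. The path runs in one stage, and the saddle point is early.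

Now the electrons. Partner A has given up 0.04 e of charge at the transition state, and partner B has taken up 0.04 e of charge at the transition state. On the orbital side, the gap from the HOMO of partner B to the LUMO of partner A at B3LYP-D3(BJ)/def2-SVP, 6.5 eV, is larger than the gap from the HOMO of partner A to the LUMO of partner B at B3LYP-D3(BJ)/def2-SVP, 5.8 eV.

The height of the step comes next. The level is ωB97M-V/def2-TZVP//B3LYP-D3(BJ)/def2-SVP in the gas phase, the energies are given in free energy (low modes after Grimme, 1 atm) and a barrier is counted from the complex of the two partners, unless something else is named. The calculation gives a 28.5 kcal/mol barrier above the complex of the two partners, in free energy (low modes after Grimme, 1 atm) at ωB97M-V/def2-TZVP//B3LYP-D3(BJ)/def2-SVP in the gas phase. The step ends with a reaction energy that comes to -57.4 kcal/mol between the minima at the two ends of the path, in free energy (low modes after Grimme, 1 atm) at ωB97M-V/def2-TZVP//B3LYP-D3(BJ)/def2-SVP in the gas phase.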